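What the forecaster could see in this case was the drawing alone: the two structures, the bonds that change, the level, the medium and what was asked. What it could not see was any number of the calculation. The drawing is `[CH2:9]=[O+:2][O-:1].Fc1cccc(C[OH:8])c1>>Fc1cccc(C[O:8][CH2:9][O:2][OH:1])c1`. The step drawn here, read from left to right, is a gas-phase addition of the O-H bond of a single water or alcohol molecule across a carbonyl oxide. Partner A is `[CH2:9]=[O+:2][O-:1]`, which bears O1, O2 and C9, and partner B is `[OH:8]Cc1cccc(F)c1`, which bears H8 and O8. In partner A, C9 carries two hydrogens and is doubly bonded to O2, which bears a formal positive charge, and the terminal O1 bears a formal negative charge. In partner B, O8 is the hydroxyl oxygen, bonded to H8 and to the benzylic methylene. The benzene ring of this alcohol carries a fluorine atom and the methylene group in a meta relation. C9-O8 forms, O1-H8 forms and O8-H8 breaks, and C9-O2 drops to a single bond. The product thus holds a chain that runs from O8 through C9 and O2 to O1, with the former H8 on O1.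

The forecaster reasoned that positive character on O2 would leave C9 electrophilic and O1 basic. It reasoned that O8 would attack C9 while H8 passed to O1 in a single cyclic arrangement. The forecaster judged the effects of the fluorine on O8 to be small and roughly offsetting. The forecaster thought that the unsubstituted carbon would keep the carbonyl oxide reactive. The forecaster assumed that the free-energy cost would lie mainly in the loss of translational and rotational freedom as two molecules combine. It concluded on a figure for the barrier from that cost. The forecaster argued that the transition state should come early because the reaction should be strongly exothermic and driven by the electrophilic carbon. It expected C9-O8 to be still long at the saddle point and O8-H8 to be stretched only slightly.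

Energies need a convention: what follows is free energy (low modes after Grimme, 1 M) at ωB97M-V/def2-TZVP on geometries from B3LYP-D3(BJ)/def2-SVP in the gas phase wherever nothing else is named, with each barrier counted from the separated molecules. On the geometries optimised at B3LYP-D3(BJ)/def2-SVP, the saddle point's and those of the minima on both sides, the barrier in free energy (low modes after Grimme, 1 M) above the separated molecules in the gas phase comes to 5.1 kcal/mol at B3LYP-D3(BJ)/def2-TZVP, 6.8 kcal/mol at ωB97X-D/def2-TZVP and 3.2 kcal/mol at ωB97M-V/def2-TZVP. The blind forecast of 9.0 kcal/mol for the barrier in free energy (low modes after Grimme, 1 M) above the separated molecules at ωB97M-V/def2-TZVP//B3LYP-D3(BJ)/def2-SVP in the gas phase came out 5.8 kcal/mol too high. The overall step comes with a reaction energy of -40.9 kcal/mol in free energy (low modes after Grimme, 1 M) between the separate, relaxed molecules of the two sides at ωB97M-V/def2-TZVP//B3LYP-D3(BJ)/def2-SVP in the gas phase. The form of the path is the next matter. The path runs in one stage.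

Now the geometry. The product end has a C9-O8 distance of 1.40 Å at the product end of the path, and the saddle point has a C9-O8 distance of 2.07 Å at the transition state. The forecast of 2.05 Å for C9-O8 came out 0.02 Å too short, which counts as a hit. The bond that breaks starts from an O8-H8 distance of 0.99 Å at the reactant end of the path and stands at an O8-H8 distance of 1.05 Å at the transition state. The forecast of 1.08 Å for O8-H8 came out 0.03 Å too long, which counts as a hit. On the receiving oxygen, the saddle point has an O1-H8 distance of 1.51 Å, and the product end has an O1-H8 distance of 0.97 Å at the product end of the path.

Deforming the two partners to this geometry has a price: the electronic distortion energy of partner A at B3LYP-D3(BJ)/def2-SVP in the gas phase, 11.1 kcal/mol, is larger than that of partner B, 6.3 kcal/mol. Next comes an electronic interaction energy of -27.5 kcal/mol between the two distorted partners at the transition state at B3LYP-D3(BJ)/def2-SVP in the gas phase. In the frontier orbitals, the gap from the HOMO of partner A to the LUMO of partner B at B3LYP-D3(BJ)/def2-SVP, 6.1 eV, is larger than the gap from the HOMO of partner B to the LUMO of partner A at B3LYP-D3(BJ)/def2-SVP, 4.3 eV.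

How far have the bonds come at the saddle point? By bond order is meant the Wiberg bond order in the IAO basis, at B3LYP-D3(BJ)/def2-SVP. The optimised structure carries a bond order of 0.30 for C9-O8 at the transition state, a bond order of 0.25 for O1-H8 and a bond order of 0.63 for O8-H8. C9-O8 has made 30% of its change in bond order. O1-H8 has made 17% of its change in bond order, and O8-H8 has made 17% of its change in bond order. Along the path O1-H8 and O8-H8 change together, and at the transition state, O1-H8 and O8-H8 are about equally far along. On average the three forming and breaking bonds stand at 21% of their change in bond order at the transition state. The blind forecast that the transition state would be early holds: the saddle point is early.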